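`C[N:6]=[N+:9]=[N-:2].FC(F)[C:1]#[CH:3]`

One position varies in this series, the group on N6, and four groups are tried there: methyl, allyl, pentafluorophenyl and vinyl. What has to be known before any number is worth asking for? The reaction itself, drawn here for the methyl member: `C[N:6]=[N+:9]=[N-:2].FC(F)[C:1]#[CH:3]>>C[n:6]1[n:9][n:2][c:1](C(F)F)[cH:3]1`. The azide `C[N:6]=[N+:9]=[N-:2]` brings a chain of three nitrogens, N6, N9 and N2, and the alkyne `[CH:3]#[C:1]C(F)F` brings a triple bond with a difluoromethyl group on C1 and a hydrogen on C3. Two bonds form, N6-C3 and N2-C1, and they tie the two ends of the nitrogen chain to the two carbons of the triple bond. Each product as drawn holds a ring of five atoms: N6, N9, N2, C1 and C3. In the methyl and allyl members, the reacting atoms form a ring of five atoms at the transition state.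

The alkyne is the same in all four members. What differs sits directly on N6, one of the reacting atoms, and the azides of the remaining members are `C=CC[N:6]=[N+:9]=[N-:2]`, `[N-:2]=[N+:9]=[N:6]c1c(F)c(F)c(F)c(F)c1F` and `C=C[N:6]=[N+:9]=[N-:2]`. As drawn, the four fall into two pairs. In the methyl and allyl members, N6 is bonded to a carbon that carries single bonds alone; in the allyl member a carbon-carbon double bond stands beyond that methylene carbon. In the vinyl member, N6 is bonded to a carbon of a double bond, and in the pentafluorophenyl member to a carbon of a ring of six carbons bearing five fluorine atoms.

Does this pairing show up in the barriers at all? That stays open until the energies stand beside the structures. A word on those energies comes first: unless something else is named, an energy here is an electronic energy at ωB97M-V/def2-TZVP on geometries from B3LYP-D3(BJ)/def2-SVP in the gas phase and a barrier is counted from the separated molecules.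

How high is the climb in each member? In rising order of the barrier in electronic energy above the separated molecules at ωB97M-V/def2-TZVP//B3LYP-D3(BJ)/def2-SVP in the gas phase: the pentafluorophenyl member, 16.6 kcal/mol, and the allyl member, 16.7 kcal/mol, and the methyl member, 16.9 kcal/mol, about the same; the vinyl member, 18.5 kcal/mol. A sceptic also wants the width of that spread as a figure of its own, and the calculation supplies a range of 1.9 kcal/mol between the lowest and the highest value of the barrier in electronic energy above the separated molecules at ωB97M-V/def2-TZVP//B3LYP-D3(BJ)/def2-SVP in the gas phase in the series. Beside it stands a range of 1.8 kcal/mol between the lowest and the highest value of the barrier in electronic energy above the separated molecules at B3LYP-D3(BJ)/def2-SVP in the gas phase in the series.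

Does the reaction energy differ from member to member as well? In rising order of the reaction energy in electronic energy between the separate, relaxed molecules of the two sides at ωB97M-V/def2-TZVP//B3LYP-D3(BJ)/def2-SVP in the gas phase: the methyl member, -80.3 kcal/mol, and the allyl member, -80.1 kcal/mol, about the same; the vinyl member, -76.7 kcal/mol; the pentafluorophenyl member, -74.4 kcal/mol.

Those are two points on the path, and the saddle point between them still needs inspecting. Where does it stand on the way from reactants to product? The transition state is early in all four members. How far have the new bonds come there? The measure needs defining: by bond order is meant the Wiberg bond order in the IAO basis, at B3LYP-D3(BJ)/def2-SVP. The two forming bonds have made 21% of their change in bond order on average at the transition state of the methyl member, and the two forming bonds have made 21% of their change in bond order on average at the transition state of the allyl member. The two forming bonds have made 22% of their change in bond order on average at the transition state of the vinyl member, and the two forming bonds have made 22% of their change in bond order on average at the transition state of the pentafluorophenyl member.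

Do the two new bonds keep pace with each other? The pentafluorophenyl member deserves a look bond by bond: N6-C3 has made 21% of its change in bond order, and N2-C1 has made 23% of its change in bond order. At the transition state of the pentafluorophenyl member, N2-C1 and N6-C3 are about equally far along. One number per member tests how evenly the bonds change. The calculation has a synchronicity of 0.94 at the transition state of the methyl member and a synchronicity of 0.94 at the transition state of the allyl member. For the remaining pair it has a synchronicity of 0.96 at the transition state of the pentafluorophenyl member and a synchronicity of 0.99 at the transition state of the vinyl member.

What remains to check is a plain distance in the saddle-point geometry. The optimised structures have N6-C3 measuring 2.16 Å at the transition state of the methyl member and N6-C3 measuring 2.16 Å at the transition state of the allyl member. The remaining pair shows N6-C3 measuring 2.20 Å at the transition state of the pentafluorophenyl member and N6-C3 measuring 2.19 Å at the transition state of the vinyl member.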